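What happens between the atoms of this sulfine and this alkyne, and what margin do I keep on the barrier for a further reaction of the same class?

Start with the drawing, which carries a label on every reacting atom: `CCC/[CH:9]=[S+:8]/[O-:4].CC(=O)[C:2]#[CH:5]>>CCC[C@H:9]1[S:8][O:4][C:2](C(C)=O)=[CH:5]1`. As drawn, from left to right, this step is a 1,3-dipolar cycloaddition of a sulfine (a thiocarbonyl oxide) to an alkyne.

In the sulfine `CCC/[CH:9]=[S+:8]/[O-:4]`, C9 carries a propyl chain and one hydrogen, and a double bond joins it to S8. S8 holds the positive formal charge and has O4 as its other neighbour. O4 holds the negative formal charge and is bonded to S8 alone. The propyl chain therefore stands on the carbon end of this three-atom unit, and the oxygen end carries no group at all.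

In the alkyne `[CH:5]#[C:2]C(C)=O`, a triple bond joins C2 and C5. C5 is the terminal carbon and bears one hydrogen. C2 bears an acetyl group, so the carbonyl carbon of a ketone stands directly next to a reacting atom.

Now pair the ends. Two bonds form: C9-C5 joins the propyl-bearing carbon of the sulfine to the hydrogen-bearing end of the alkyne, and O4-C2 joins the oxygen of the sulfine to the acetyl-bearing end. At the saddle point the reacting atoms C9, S8, O4, C2 and C5 form a ring of five atoms. C9-S8 drops to a single bond. C5-C2 is drawn as a triple bond in the alkyne and as a double bond in the product.

What is new in `CCC[C@@H:9]1[CH:5]=[C:2](C(C)=O)[O:4][S:8]1` is a five-membered ring with no formal charge on any atom: C9 is now a stereocentre bearing the propyl chain and its hydrogen, and the ring double bond joins C5, with its hydrogen, to C2, which bears the acetyl group and O4.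

B3LYP-D3(BJ)/def2-SVP, gas phase, for energies, geometries and harmonic frequencies alike; in this class two molecules meet at the saddle point, and both barriers count from the separated molecules. Added here is the change in zero-point energy, the energy that a molecule's vibrations keep even at absolute zero. In electronic energy 5.9 kcal/mol, with zero-point energy 6.9 kcal/mol: this reaction's correction comes to +1.0 kcal/mol. In the 615 reactions counted for this class the median correction is +1.0 kcal/mol, four in five from +0.7 kcal/mol to +1.3 kcal/mol. What to try on a further reaction of the class: add 1.0 kcal/mol, allow a margin of 0.3 kcal/mol; at least four cases in five stayed inside that. Here: 5.9 kcal/mol plus 1.0 kcal/mol makes 6.9 kcal/mol, against 6.9 kcal/mol computed: 0.0 kcal/mol apart, inside the margin.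

How often such an estimate holds was counted on some computed cases of the class; for further cases it may hold less often.

The def2-SVP basis is too small for the bonds of oxidised sulfur. On the same geometries the more reliable ωB97M-V/def2-TZVP gives this step an electronic barrier of 17.2 kcal/mol.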